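Colleague, how high is the barrier for turning one aromatic ring against its neighbour in these molecules? The drawings are the place to begin. I look at the axis first, then at the atoms on either side of it, then at whatever hangs further out.

Compound P comes first: `CO[c:3]1ccc(F)[cH:1][c:2]1-[c:7]1[c:4]2[cH:6]c(C3=CCN([C@H]4CC[C@@H](CC(=O)O)CC4)CC3)[nH]c2nc[c:8]1F`. Its moving part is the single bond C7-C2, which joins a benzene ring to a pyridine ring fused to a pyrrole ring. Next to the axis of compound P, C8 bears a fluorine, C4 belongs to a fused ring, C1 bears a hydrogen and C3 bears a methoxy group. H1 sits on C1, and H6 sits on the pyrrole carbon attached to C4. Further out, the pyrrole ring carries a tetrahydropyridine ring, whose nitrogen holds a cyclohexane ring with an acetic acid arm.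

Compound Q is the second: `COC(=O)c1ccc(Oc2ccc([C@H]3S[C@@H](C)C(=O)[NH:9][c:10]4c3c(C)[n:11][n:14]4-[c:15]3[c:13](C)ccc[cH:16]3)cc2)cc1`. Here the bond N14-C15 ties a pyrazole ring to a benzene ring. Of the four atoms beside the axis of compound Q, C10 belongs to a fused ring, N11 is bare, C13 bears a methyl group and C16 bears a hydrogen. The pyrazole ring shares an edge with a lactam ring that contains sulfur. H9 sits on the lactam nitrogen and H16 on C16. The lactam ring holds another benzene ring, linked through an ether oxygen to a last benzene ring with a methyl ester.

Compound R is the third: `C[O:22][c:19]1ccc[cH:17][c:20]1-[c:18]1[n:21]2nc(/C=C/c3ccco3)sc2n[n:23]1`. The bond C20-C18 joins a benzene ring to a triazole ring. Around C20-C18 of compound R, C17 bears a hydrogen, C19 bears a methoxy group, N23 is bare and N21 belongs to a fused ring. O22 is the methoxy oxygen, and N23 is bonded to C18. The triazole ring is fused to a thiadiazole ring, and an alkene arm runs from there out to a furan.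

Each shows a rotation about the bond between two aromatic rings, by way of the flat form. They differ far from the moving part too, and the numbers hold all of it. How do these barriers rank?

A word on the numbers first. Energies are electronic, for the gas phase, and a barrier counts from the starting minimum. Behind the numbers is a neural network potential, OrbMol v2, built to match ωB97M-V/def2-TZVPD; each barrier comes from one starting conformer only. One saddle point was located for each; other ways were not computed.

Start with compound P. The twist about C7-C2 of compound P moves from about 60° through 2° at the top of the barrier to about 60°. Going through the plane brings C4 of compound P past C1 and C8 past C3. H6···H1 of compound P closes to 1.71 Å at the top of the barrier. The calculation gives a 19.3 kcal/mol barrier for compound P. 0.0 kcal/mol parts the two ends of compound P, which count as level.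

Turn now to the pyrazole ring and its neighbour. The twist of one ring against the other of compound Q reads 3° at the top of the barrier, against about 60° in the starting form and about 60° in the final form. At the top of the barrier C10 of compound Q faces C16 and N11 faces C13. The nearest approach on that side of compound Q is H9···H16 at 2.06 Å. The numbers then give a barrier of 7.7 kcal/mol for compound Q. Start and end of compound Q differ by 0.2 kcal/mol and count as level.

Last comes the methoxy ring on the triazole. The twist about C20-C18 of compound R is about 45° in the starting form, 0° at the top of the barrier and about 45° in the final form. At the top of the barrier C19 of compound R faces N23 and C17 faces N21. O22···N23 of compound R closes to 2.68 Å at the top of the barrier. That leaves a barrier of 1.2 kcal/mol for compound R. The two minima of compound R lie 0.0 kcal/mol apart, too little to call one the lower.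

From the lowest barrier to the highest the order is compound R, compound Q, compound P.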